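`COc1ccccc1[C:8]1=[C:2](C)[CH2:6][S@:9](=O)[O:5][CH2:1]1>>COc1ccccc1[C:8]([C:2](C)=[CH2:6])=[CH2:1].O=[S:9]=[O:5]`

`C[C:2]1=[C:8](c2cccc([N+](=O)[O-])c2)[CH2:1][O:5][S@:9](=O)[CH2:6]1>>C[C:2]([C:8](c1cccc([N+](=O)[O-])c1)=[CH2:1])=[CH2:6].O=[S:9]=[O:5]`

The pair shown is made of two reactions of a single class: from left to right as drawn, a retro-hetero-Diels-Alder loss of sulfur dioxide from a sultine to a diene each time.

One change separates the two structures: the aryl group on C8 is a 2-methoxyphenyl ring in the 2-methoxyphenyl member and a 3-nitrophenyl ring in the 3-nitrophenyl member. Left-hand side, each member: one molecule, a six-membered ring running C1, O5, S9, C6, C2, C8 and back to C1, with a double bond between C2 and C8 and a second, exocyclic oxygen on S9. Right-hand side, each member: two molecules, the open-chain diene with C1 and C6 as its methylene ends, and sulfur dioxide, made up of S9, O5 and that exocyclic oxygen. For both members, C6-S9 and C1-O5 break, so the ring is cut in two places. C6-C2 rises to a double bond, C8-C1 rises to a double bond, O5-S9 rises to a double bond, and C2-C8 drops to a single bond. On both sides the aryl group is bonded to C8, an atom whose own bonds change, and C8 is next to C1, one end of the broken C1-O5 bond. The methoxy group and the nitro group are further off, on the aryl ring: the methoxy group on the ring carbon next to the one bonded to C8, the nitro group with one ring carbon between its own carbon and that one.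

The four reaction energies are electronic energies, computed for the gas phase; one definition serves both members: right-hand side less left-hand side, taken between the separate, relaxed molecules of the two sides; two reaction energies within 1.0 kcal/mol of each other are too close to call; otherwise the more negative one is named as the lower; the structures of reactants and products were optimised once, at B3LYP-D3(BJ)/def2-SVP, and both levels use them.

Taken at B3LYP-D3(BJ)/def2-SVP, the reaction energy is 18.4 kcal/mol in the 2-methoxyphenyl member's case and 16.5 kcal/mol in the 3-nitrophenyl member's; the 3-nitrophenyl member's reaction energy is the lower of the two, by 1.9 kcal/mol.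

At B3LYP-D3(BJ)/def2-TZVP, 7.8 kcal/mol is computed as the reaction energy of the 2-methoxyphenyl member, 6.0 kcal/mol as that of the 3-nitrophenyl member: the 3-nitrophenyl member is lower in reaction energy by 1.8 kcal/mol.

Run the 3-nitrophenyl member's reaction forwards and the 2-methoxyphenyl member's backwards, on paper: the energy of that exchange is the 3-nitrophenyl member's reaction energy less the 2-methoxyphenyl member's.

Putting B3LYP-D3(BJ)/def2-TZVP in place of B3LYP-D3(BJ)/def2-SVP shifts the 2-methoxyphenyl member's reaction energy by -10.6 kcal/mol and the 3-nitrophenyl member's by -10.5 kcal/mol; that takes the difference from -1.9 kcal/mol to -1.8 kcal/mol: a change of 0.1 kcal/mol.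

The count for this class covers 240 pairs built from 221 reactions: by size, reaction energies shift by 10.9 kcal/mol in the median and differences change by 0.2 kcal/mol; eight in ten differences change by no more than 0.6 kcal/mol; 132 pairs can be ranked at B3LYP-D3(BJ)/def2-SVP, and at B3LYP-D3(BJ)/def2-TZVP the ranking is unchanged in 117, reversed in none and lost, as too close, in 15; this pair was itself counted.

If the pair is a new one of this class, the difference at B3LYP-D3(BJ)/def2-SVP serves as the estimate at B3LYP-D3(BJ)/def2-TZVP, to within 0.6 kcal/mol eight times out of ten; the lower member stays the lower in 117 of 132 pairs that can be ranked; single reaction energies are shifted at least twice as much, 10.9 kcal/mol against 0.2 kcal/mol in the median; whether either level is right in itself, these counts do not say.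

Carried over unchanged, this pair's difference would be off by 0.1 kcal/mol, within the 0.6 kcal/mol allowed; and the 3-nitrophenyl member keeps the lower reaction energy from B3LYP-D3(BJ)/def2-SVP to B3LYP-D3(BJ)/def2-TZVP.

How often such an estimate holds was counted on some computed cases of the class; for further cases it may hold less often.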